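Start with what is drawn. The diene `[CH:9]1=[CH:2]C[CH:8]=[CH:1]1` is a five-membered ring: its four conjugated carbons run C2, C9, C1, C8, and one methylene group ties C2 to C8. The alkene partner `[CH2:5]=[CH:6]C(=O)NC` has a bare methylene end, C5, and a carbon C6 that carries the carbonyl of an N-methyl amide. In the product `CNC(=O)[C@H:6]1[CH2:5][C@H:2]2[CH:9]=[CH:1][C@@H:8]1C2` the bond C2-C5 forms and the bond C8-C6 forms. C9-C1 rises to a double bond, while C2-C9, C1-C8 and C5-C6 each drop to a single bond. At the transition state the reacting atoms form a ring of six atoms, in the endo arrangement, with the amide carbonyl s-cis to the C5-C6 double bond.

How high is the climb? The forecaster reasoned that the carbonyl on C6 pulls electron density out of the alkene and brings its empty orbital closer to the diene's filled one. It thought that the amide nitrogen feeds density back into the carbonyl and should blunt that pull. The forecaster also argued that the attraction between the two partners as they approach would be folded into a barrier counted from separate molecules. For the reaction energy, the forecaster reasoned that two pi bonds are traded for two sigma bonds, and that the bicyclic skeleton should take back some of the gain without erasing it.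

A convention before any energy: unless something else is named, an energy here is an electronic energy at ωB97M-V/def2-TZVP on geometries from B3LYP-D3(BJ)/def2-SVP in the gas phase, and a barrier is counted from the separated molecules. For this saddle point the calculation gives a barrier in electronic energy above the separated molecules at ωB97M-V/def2-TZVP//B3LYP-D3(BJ)/def2-SVP in the gas phase that comes to 13.7 kcal/mol. On the height of the climb, the blind forecast of 15.0 kcal/mol for the barrier in electronic energy above the separated molecules at ωB97M-V/def2-TZVP//B3LYP-D3(BJ)/def2-SVP in the gas phase came out 1.3 kcal/mol too high, which counts as a hit. The two sides of the equation are separated by a reaction energy in electronic energy between the separate, relaxed molecules of the two sides at ωB97M-V/def2-TZVP//B3LYP-D3(BJ)/def2-SVP in the gas phase that comes to -29.7 kcal/mol. The blind forecast of -31.0 kcal/mol for the reaction energy in electronic energy between the separate, relaxed molecules of the two sides at ωB97M-V/def2-TZVP//B3LYP-D3(BJ)/def2-SVP in the gas phase came out 1.3 kcal/mol too low, which counts as a hit.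

That bare number is one of several that belong to the same saddle point. As a first correction, going from electronic energy to electronic energy with zero-point energy at B3LYP-D3(BJ)/def2-SVP in the gas phase raises the barrier, counted from the separated molecules, by 2.0 kcal/mol. With thermal terms, going from electronic energy to enthalpy at B3LYP-D3(BJ)/def2-SVP in the gas phase raises the barrier, counted from the separated molecules, by 1.2 kcal/mol. The next kind of energy is where the quoted figure changes character: going from electronic energy to free energy (harmonic, 1 atm) at B3LYP-D3(BJ)/def2-SVP in the gas phase raises the barrier, counted from the separated molecules, by 14.8 kcal/mol. The result is a barrier in free energy (harmonic, 1 atm) above the separated molecules at ωB97M-V/def2-TZVP//B3LYP-D3(BJ)/def2-SVP in the gas phase that comes to 28.4 kcal/mol.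

The standard state of a free energy for dissolved species is the agreed reference concentration at which every species is counted, where a gas is counted at an agreed reference pressure. With that change of reference the same saddle point has a barrier in free energy (harmonic, 1 M) above the separated molecules at ωB97M-V/def2-TZVP//B3LYP-D3(BJ)/def2-SVP in the gas phase that comes to 26.5 kcal/mol. A different handling of the soft vibrations leads to a barrier in free energy (low modes after Grimme, 1 atm) above the separated molecules at ωB97M-V/def2-TZVP//B3LYP-D3(BJ)/def2-SVP in the gas phase that comes to 28.8 kcal/mol. Both changes applied at once leave a barrier in free energy (low modes after Grimme, 1 M) above the separated molecules at ωB97M-V/def2-TZVP//B3LYP-D3(BJ)/def2-SVP in the gas phase that comes to 26.9 kcal/mol.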